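`CO/[C:7]([CH:9]=[CH2:4])=[CH:1]\CCC/[CH:8]=[CH:6]/Cl`

Let us begin with what sits where on the board. A methoxy group stands on C7. C7 is bonded to C9 and to C1, and C9 is double-bonded to the methylene end C4. At the far end of the chain a chlorine stands on C6, which is double-bonded to C8, and three methylene carbons join C8 back to C1. On the board we have `CO/[C:7]([CH:9]=[CH2:4])=[CH:1]\CCC/[CH:8]=[CH:6]/Cl>>CO[C:7]1=[CH:9][CH2:4][C@H:6](Cl)[C@H:8]2CCC[C@H:1]12`.

The step drawn here, read from left to right, is an intramolecular Diels-Alder reaction.

Two bonds form, C4-C6 and C1-C8. C9-C7 gains double-bond character, and C4-C9, C7-C1 and C6-C8 each drop to a single bond. The drawn product has a five-membered ring fused to a six-membered ring, and the methoxy group stays on the six-membered ring.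

Now to what one would expect from these structures. The forecaster reasoned that the methoxy group on C7 would raise the electron density of the diene and would put the largest frontier coefficient at C1. It reasoned that the chlorine on C6 would be only a weak activator, and that its polarization would make C8 the more electron-poor end. The forecaster argued that the tether would hold C1 and C8 close, while C4 and C6 would have to swing into place. All of this should favour C1-C8 changing before C4-C6. One stage through a single saddle should follow, with no intermediate. With a weakly activated dienophile and an awkward tether at the saddle, the barrier should stand above that of a well-matched intermolecular donor-acceptor pair. The forecaster expected the transition state to be central.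

Now we walk the path ourselves. The setting, unless another is named: electronic energy, B3LYP-D3(BJ)/def2-SVP, the gas phase, with a barrier measured from the minimum at the reactant end of the path. Bond orders are Wiberg bond orders in the IAO basis and charges are IAO charges.

We keep our eyes on C4-C6 and C1-C8. The point at 24% of the stretch of the path in which the bonds change has an electronic energy at B3LYP-D3(BJ)/def2-SVP in the gas phase of 19.8 kcal/mol above the minimum at the reactant end of the path, with 2.57 Å for C4-C6 (bond order 0.12), 2.41 Å for C1-C8 (0.14).

Where does the transition state lie? The transition state lies at 44% of the stretch of the path in which the bonds change. On its position, the blind forecast that the transition state would be central does not hold: early or late is judged here by the bond orders: on average the two forming bonds have come 34% of their way at the transition state (early under 40%, late over 60%), which makes it early; the place on the way, in per cent of the stretch, is a second measure.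

How high is the saddle? We have a 28.5 kcal/mol barrier at ωB97M-V/def2-TZVP//B3LYP-D3(BJ)/def2-SVP in the gas phase, in electronic energy, above the minimum at the reactant end of the path. The calculation gives a 23.9 kcal/mol barrier at B3LYP-D3(BJ)/def2-SVP in the gas phase, in electronic energy, above the minimum at the reactant end of the path. The blind forecast of 28.0 kcal/mol for the barrier in electronic energy above the minimum at the reactant end of the path at B3LYP-D3(BJ)/def2-SVP in the gas phase came out 4.1 kcal/mol too high.

And the sequence of the two forming bonds along the path? The blind forecast that C1-C8 would change before C4-C6 along the path stays open: the calculation does not settle it. C4-C6 is half changed at 55% of the stretch of the path in which the bonds change; C1-C8 is half changed at 53% of that stretch. The blind forecast that the path would run in one stage holds: along the path the bonds change in one stage.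

Past the saddle, we return to C4-C6 and C1-C8. The point at 96% of the stretch of the path in which the bonds change has an electronic energy at B3LYP-D3(BJ)/def2-SVP in the gas phase of 18.6 kcal/mol below the minimum at the reactant end of the path, with 1.72 Å for C4-C6 (bond order 0.93), 1.67 Å for C1-C8 (0.91).

From the point at 96% of that stretch the energy has 20.7 kcal/mol yet to fall to the minimum at the product end of the path. The whole step comes to a reaction energy of -39.3 kcal/mol at B3LYP-D3(BJ)/def2-SVP in the gas phase, in electronic energy, between the minima at the two ends of the path.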